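The bonds at issue in `COC(=O)[C:7]1=[CH:8][C@@H:9]2C[C@](C)(Cl)[C@H:4]1[O:1][C:3]2=O>>COC(=O)[C:7]1=[CH:4][C@@](C)(Cl)C[CH:9]=[CH:8]1.O=[C:3]=[O:1]` are C9-C3 and C4-O1: both break, and the drawing has no bond forming. The step drawn here, read from left to right, is a retro-Diels-Alder loss of carbon dioxide from the bicyclic adduct of a 2-pyrone and an alkene. The reactant `COC(=O)[C:7]1=[CH:8][C@@H:9]2C[C@](C)(Cl)[C@H:4]1[O:1][C:3]2=O` is a six-membered carbon ring spanned by a two-atom bridge, a carbonyl carbon joined to a ring oxygen. C3 is that carbonyl carbon: it holds its doubly bonded oxygen and O1, and it reaches the bridgehead C9 through C9-C3. O1 reaches the other bridgehead, C4, through C4-O1. C9 bears one hydrogen and is bonded to C8 and to a ring methylene. C4 bears one hydrogen and is bonded to C7 and to a ring carbon that carries a methyl group and a chlorine atom. C8-C7 is drawn as a double bond, with one hydrogen on C8 and the methyl ester group on C7. C3 and O1 leave as carbon dioxide, `O=[C:3]=[O:1]`, in which O1-C3 rises to a double bond. The ring that remains is the diene `COC(=O)[C:7]1=[CH:4][C@@](C)(Cl)C[CH:9]=[CH:8]1`: C9-C8 and C7-C4 each rise to a double bond, and C8-C7 drops to a single bond. In this diene C9, C8 and C4 each bear one hydrogen, and C7 bears the ester group. On geometries from B3LYP-D3(BJ)/def2-SVP throughout: electronic energies in the gas phase, with barriers from the reactant at its lowest located minimum. +0.3 kcal/mol: by so much this step's barrier moves from B3LYP/def2-SVP, 32.1 kcal/mol, to B3LYP-D3(BJ)/def2-SVP, 32.4 kcal/mol. Its class, 244 steps computed alike, has a median of -0.3 kcal/mol for that change, with eight of ten from -0.7 kcal/mol to +0.2 kcal/mol: this step lies over the upper end of that span. The class's median move is small, -0.3 kcal/mol, so it is the allowance that counts; for a next step of this class computed alike, add the class's median to its barrier at B3LYP/def2-SVP and allow 0.5 kcal/mol either way for the barrier at B3LYP-D3(BJ)/def2-SVP: it held in eight of ten or more of these steps. With nothing added this step's barriers at B3LYP/def2-SVP and at B3LYP-D3(BJ)/def2-SVP lie 0.3 kcal/mol apart; the class's median added gives a sum of 31.8 kcal/mol, 0.6 kcal/mol away: outside the allowance; for this one step adding the median widens the miss. This step is one of the 244 steps counted. With the geometries unchanged, a better level, ωB97M-V/def2-TZVP, gives this step a barrier of 39.4 kcal/mol.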